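`O=c1o[cH:5][cH:2][cH:9][c:8]1C(F)(F)F.FC(F)(F)[C:7]#[CH:6]>>O=C1O[C@H:5]2[CH:2]=[CH:9][C@:8]1(C(F)(F)F)[CH:6]=[C:7]2C(F)(F)F`

`O=c1o[cH:5][cH:2][cH:9][c:8]1C(F)(F)F.c1csc([C:7]#[CH:6])c1>>O=C1O[C@H:5]2[CH:2]=[CH:9][C@:8]1(C(F)(F)F)[CH:6]=[C:7]2c1cccs1`

Read from left to right, both reactions drawn here are of one class: each is a Diels-Alder reaction of a 2-pyrone with an alkyne.

The trifluoromethyl member and the 2-thienyl member start from the same pyrone, `O=c1o[cH:5][cH:2][cH:9][c:8]1C(F)(F)F`. Its ring has six atoms, five carbons and one oxygen, and the carbon beside that oxygen carries the carbonyl group. Going round the ring from the oxygen on its other side, one meets C5, C2, C9 and C8. C8 is bonded back to the carbonyl carbon and carries a trifluoromethyl group, which belongs to the pyrone in both members. Each alkyne has a hydrogen on one end, C6, and a substituent on the other, C7.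

In both members two bonds form: C8-C6 and C5-C7. No bond breaks as drawn. C6-C7 drops from a triple to a double bond. C2-C5 and C8-C9 each drop to a single bond, and C9-C2 rises to a double bond.

The one group that is changed is the substituent on C7. It is a trifluoromethyl group in the trifluoromethyl member and a thiophene ring, attached through the carbon beside its sulfur, in the 2-thienyl member. This group sits directly on C7, an atom that gains a bond.

The products are `O=C1O[C@H:5]2[CH:2]=[CH:9][C@:8]1(C(F)(F)F)[CH:6]=[C:7]2C(F)(F)F` and `O=C1O[C@H:5]2[CH:2]=[CH:9][C@:8]1(C(F)(F)F)[CH:6]=[C:7]2c1cccs1`. Each is a bridged lactone with C5 and C8 as bridgeheads. Three bridges of two atoms join them: C2 and C9, C6 and C7, and the ring oxygen with the carbonyl carbon.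

Each structure is the one optimised at B3LYP-D3(BJ)/def2-SVP, whatever the level of its energy; two barriers that lie 1.0 kcal/mol or less apart count as too close to call; the kind of energy and the medium stay the same throughout: electronic energy, in the gas phase; either member's barrier starts from the separated molecules.

At M06-2X/def2-TZVP one finds a barrier of 19.3 kcal/mol for the trifluoromethyl member and of 23.6 kcal/mol for the 2-thienyl member; the trifluoromethyl member's is the lower by 4.3 kcal/mol.

For the trifluoromethyl member the barrier at ωB97M-V/def2-TZVP is 18.9 kcal/mol, for the 2-thienyl member it is 23.1 kcal/mol; between the two lies a gap of 4.2 kcal/mol, the trifluoromethyl member being the lower.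

Going from M06-2X/def2-TZVP to ωB97M-V/def2-TZVP, the barrier of the trifluoromethyl member moves by -0.4 kcal/mol, that of the 2-thienyl member by -0.5 kcal/mol: the gap (the 2-thienyl member's barrier less the trifluoromethyl member's) goes from +4.3 kcal/mol to +4.2 kcal/mol and so moves by 0.1 kcal/mol.

Taking the counted pairs of the class together, 533 pairs of 315 reactions, barriers move by 0.5 kcal/mol in the median, gaps by 0.3 kcal/mol, each taken without its sign; in eight of ten pairs the gap moves by 0.6 kcal/mol at most; the order that is called at M06-2X/def2-TZVP, in 319 pairs, stands at ωB97M-V/def2-TZVP in 273, is turned round in none and is too close to call in 46; this pair is among those counted.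

For a further pair of this class, carry the gap over from M06-2X/def2-TZVP to ωB97M-V/def2-TZVP unchanged and allow 0.6 kcal/mol, which covers eight cases of ten; a single barrier moves further, though by less than twice as much: 0.5 kcal/mol in the median against 0.3 kcal/mol; these numbers leave aside how near either level comes to the truth.

The gap of this pair moves by 0.1 kcal/mol, which lies within the 0.6 kcal/mol that covers eight cases of ten; the order of the two holds, with the trifluoromethyl member the lower at M06-2X/def2-TZVP as at ωB97M-V/def2-TZVP.

How often such an estimate holds was counted on some computed cases of the class; for further cases it may hold less often.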